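`N#CC[N+:5]([B-:8](Cl)(Cl)[CH2:7][CH:6]=[CH2:4])=[CH2:1]>>N#CC[N:5]([B:8](Cl)Cl)[CH2:1][CH2:4][CH:6]=[CH2:7]`

`CC(C)(C)[N+:5]([B-:8](Cl)(Cl)[CH2:7][CH:6]=[CH2:4])=[CH2:1]>>CC(C)(C)[N:5]([B:8](Cl)Cl)[CH2:1][CH2:4][CH:6]=[CH2:7]`

One class holds both reactions shown: taken from left to right as drawn, either one is a transfer of the allyl group from boron to the imine carbon within the adduct of an allylborane with an imine, over a ring of six, giving an aminoborane.

Both reactions share one core. On the left-hand side, B8 carries two chlorines and an allyl chain, bonded to boron through C7, with C6 in the middle and a double bond between C6 and C4 at the open end. B8 is also bonded to N5, and N5 is double-bonded to the methylene carbon C1. As drawn, B8 has a formal negative charge and N5 a formal positive charge.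

On the right-hand side stands an aminoborane with no formal charges: N5 carries the neutral boron B8 and a butenyl chain that starts at C1 and ends in a terminal alkene between C6 and C7.

The new bond is C4-C1, and C7-B8 breaks. C4-C6 drops to a single bond, C6-C7 rises to a double bond, and N5-C1 drops to a single bond.

One group is changed. The cyanomethyl member has a cyanomethyl group on N5, with a methylene carbon between N5 and the cyano group. The tert-butyl member has a tert-butyl group on N5, a carbon bearing three methyl groups. On both sides of each reaction, that group sits directly on N5, an atom whose bonds change.

Which member has the lower, that is the more negative, reaction energy is said only for differences above 1.0 kcal/mol; either member's reaction energy is a difference between the reactant and the product, each at its lowest located minimum: right-hand side less left-hand side; the structures of reactants and products were optimised once, at B3LYP-D3(BJ)/def2-SVP, and both levels use them; the four reaction energies are electronic energies, computed for the gas phase.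

The cyanomethyl member has a reaction energy of -24.8 kcal/mol at B3LYP-D3(BJ)/def2-SVP, the tert-butyl member one of -19.5 kcal/mol: a difference of 5.3 kcal/mol, and the cyanomethyl member lies lower.

For the reaction energy at ωB97M-V/def2-TZVP the calculation returns -23.3 kcal/mol for the cyanomethyl member and -18.3 kcal/mol for the tert-butyl member: the cyanomethyl member is lower in reaction energy by 5.0 kcal/mol.

The difference, the tert-butyl member's reaction energy less the cyanomethyl member's, is itself a reaction energy: that of a formal exchange, the tert-butyl member's reaction run forwards and the cyanomethyl member's run backwards.

Putting ωB97M-V/def2-TZVP in place of B3LYP-D3(BJ)/def2-SVP shifts the cyanomethyl member's reaction energy by +1.5 kcal/mol and the tert-butyl member's by +1.2 kcal/mol; with its sign, the difference is +5.3 kcal/mol before and +5.0 kcal/mol after the change, 0.3 kcal/mol apart.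

In this class, where 182 pairs of 134 reactions are counted, a reaction energy shifts by 0.6 kcal/mol in the median, a difference by 0.6 kcal/mol (sizes only); eight in ten differences change by 1.0 kcal/mol at most; ranking is possible at B3LYP-D3(BJ)/def2-SVP for 102 pairs: at ωB97M-V/def2-TZVP the ranking comes out the same in 89, opposite in none, too close to call in 13; this pair was itself counted for the class.

Looking ahead to the next pair of this class, take the difference at ωB97M-V/def2-TZVP to be its value at B3LYP-D3(BJ)/def2-SVP: within 1.0 kcal/mol of that value eight times out of ten; of the 102 ranked pairs the ranking survives in 89; in this class one reaction energy alone shifts no more than a difference changes: 0.6 kcal/mol against 0.6 kcal/mol in the median; the accuracy of either level is not what these counts test.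

Carried over unchanged, this pair's difference would be off by 0.3 kcal/mol, within the 1.0 kcal/mol allowed; at B3LYP-D3(BJ)/def2-SVP as at ωB97M-V/def2-TZVP, the lower reaction energy belongs to the cyanomethyl member.

How often such an estimate holds was counted on some computed cases of the class; for further cases it may hold less often.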